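The bonds to be made and broken are read off the labelled reaction `CCC/[C:6]([CH:5]=[CH2:7])=[CH:8]/[C:9](C)=[C:1]=O>>CCC[C:6]1=[CH:5][CH2:7][C:1](=O)[C:9](C)=[CH:8]1`. The step drawn here, read from left to right, is a six-electron ring closure of a dienylketene to a cyclohexa-2,4-dienone. C1-C7 forms, and the drawing has no bond that breaks outright. The left-hand molecule is an open chain, and its six chain carbons run C1, C9, C8, C6, C5, C7. At one end stands the ketene unit, in which C1, the central ketene carbon, is doubly bonded to oxygen and to C9. At the other end, C5 is doubly bonded to the methylene carbon C7, and a third double bond joins C8 and C6. The right-hand molecule is a ketone with six carbons in its ring. The new bond joins the two ends of the chain, and C1 is now a carbonyl carbon bonded to C9 and C7. C1-C9 drops to a single bond, C8-C6 drops to a single bond, and C5-C7 drops to a single bond. C9-C8 rises to a double bond, and C6-C5 rises to a double bond. C7 carries two hydrogens, and C5 and C8 carry one each. C9 bears a methyl group and C6 a propyl chain. A reaction energy is the difference between the reactant and the product, each at its lowest located minimum; electronic energies in the gas phase are used throughout; one set of geometries, optimised at B3LYP-D3(BJ)/def2-SVP, serves both levels. This step's reaction energy is -32.0 kcal/mol at B3LYP-D3(BJ)/def2-SVP and -28.9 kcal/mol at B3LYP-D3(BJ)/def2-TZVP; that is a shift of +3.1 kcal/mol. In this class, with 127 steps counted, the shift has its median at +3.3 kcal/mol; +2.5 kcal/mol to +4.2 kcal/mol holds eight of ten; among those counted, this step lies inside that span. As to a further step of the class, add 3.3 kcal/mol to its reaction energy at B3LYP-D3(BJ)/def2-SVP to estimate the one at B3LYP-D3(BJ)/def2-TZVP, give or take 0.9 kcal/mol (how far the span above reaches from its median); what the margin covers is the shift's spread among the counted steps, not the error of either level. Applied to this step, the rule turns -32.0 kcal/mol into -28.7 kcal/mol (plus 3.3 kcal/mol); at B3LYP-D3(BJ)/def2-TZVP the calculation gives -28.9 kcal/mol; 0.2 kcal/mol apart, inside the margin.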